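Which bonds change in the step `N#CC[N:2]=[N+:9]=[N-:6].CCO[C:3]#[CH:4]>>CCO[c:3]1[n:2](CC#N)[n:9][n:6][cH:4]1`, and how high is its barrier?

The ring of atoms in which the bonds change has five members at the transition state: N2, N9 and N6 from the azide chain, C3 and C4 from the triple bond. The left side of the scheme gives the two reactants. In the azide, a methylene group links a cyano group to N2; N9 stands in the middle of the chain with a formal positive charge, and N6 stands at its end with a formal negative charge. In the other reactant, C3 and C4 are joined by a triple bond. C3 carries the ethoxy group through its oxygen, and C4 is the terminal carbon, with one hydrogen.

The right side shows how these two pieces of chain are joined. Two bonds form. N2-C3 links the substituted end of the azide chain to the carbon with the ethoxy group, and N6-C4 links the open end of the chain to the carbon with the hydrogen. The product is a triazole, a five-membered ring running N2, N9, N6, C4, C3 and back to N2. The azide chain supplies three ring atoms and the triple bond supplies two. No atom is lost, since the product holds every atom of both reactants. N2-N9, N9-N6 and C3-C4 all remain in the ring, each with its bond order reduced. The cyano group and the methylene group stay as they are, as the substituent on N2, and the ethoxy group stays on C3, so the two substituents stand on neighbouring ring atoms.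

No structure was relaxed in a solvent: each number there rests on single points at the gas-phase geometries and is set against the gas phase; energies are electronic, at B3LYP-D3(BJ)/def2-SVP, the barrier counted from the complex of the two partners; 0.5 kcal/mol or less counts as about the same. For the closing of this ring the calculation gives a barrier of 18.0 kcal/mol in the gas phase. Acetonitrile raises the barrier by 0.4 kcal/mol in the conductor-like model and lowers it by 0.1 kcal/mol in SMD: both count as about the same as in the gas phase. Toluene raises the barrier by 0.3 kcal/mol in the conductor-like model and lowers it by 0.7 kcal/mol in SMD: the first counts as about the same as in the gas phase. In the conductor-like model the barrier comes out about the same in acetonitrile and in toluene: 0.1 kcal/mol apart. The charges are IAO charges. The labelled atoms are N2, N9 and N6 of the azide chain and C3 and C4 of the triple bond, and at them N2-C3 and N6-C4 form while N2-N9, N9-N6 and C3-C4 have their bond order reduced. The labelled atoms bear 0.21 e less charge, whatever its sign, at the transition state than at the reactant end of the path. Of every 100 steps computed alike whose labelled atoms bear over 0.10 e less charge, signs aside, at the transition state, acetonitrile in the conductor-like model lowers the barrier in 31, leaves it about the same in 36 and raises it in 33: this step is one of the 36 with about the same barrier; in SMD acetonitrile leaves this step's barrier about the same.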